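`CN(C)/[CH:6]=[CH:5]/[CH:4]=[CH2:9].C/[CH:7]=[CH:1]/[N+](=O)[O-]`

Notes to self on what the word barrier covers for this cycloaddition. Start with the bonds. C9-C1 forms and C6-C7 forms, which joins the two ends of the diene `[CH2:9]=[CH:4]/[CH:5]=[CH:6]/N(C)C` to the two alkene carbons of the nitroalkene `C/[CH:7]=[CH:1]/[N+](=O)[O-]`. Inside the diene, C9-C4 drops to a single bond, C5-C6 drops to a single bond, and C4-C5 rises to a double bond. In the nitroalkene, C1-C7 drops to a single bond. With labels the whole step is `CN(C)/[CH:6]=[CH:5]/[CH:4]=[CH2:9].C/[CH:7]=[CH:1]/[N+](=O)[O-]>>CN(C)[C@H:6]1[CH:5]=[CH:4][CH2:9][C@@H:1]([N+](=O)[O-])[C@@H:7]1C`. C6 carries the dimethylamino group, C1 the nitro group and C7 the methyl group, so in the product the carbon with the amine sits next to the carbon with the methyl. The product `C[C@H]1[C@H]([N+](=O)[O-])CC=C[C@@H]1N(C)C` is a cyclohexene. At the transition state the reacting atoms form a ring of six atoms, and the approach is endo.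

There is one saddle point here. How high is it? From where is that height counted? How does the number depend on the level used on the same geometries, and on the medium?

Convention before anything else: the level is ωB97M-V/def2-TZVP//B3LYP-D3(BJ)/def2-SVP in the gas phase and the energies are given in electronic energy, unless something else is named; a barrier is counted from the separated molecules. With that settled, the calculation gives a barrier in electronic energy above the separated molecules at ωB97M-V/def2-TZVP//B3LYP-D3(BJ)/def2-SVP in the gas phase that comes to 19.0 kcal/mol.

Starting point of the count. Which other zero is there for two partners that meet? The same saddle point also has a barrier in electronic energy above the complex of the two partners at ωB97M-V/def2-TZVP//B3LYP-D3(BJ)/def2-SVP in the gas phase that comes to 22.7 kcal/mol. How far apart do the two zeros lie at the level of the geometry? There, counted from the complex of the two partners the barrier in electronic energy at B3LYP-D3(BJ)/def2-SVP in the gas phase is 5.9 kcal/mol higher than counted from the separated molecules. Keep basis-set superposition in mind: with a double-zeta basis, partners that sit close use each other's basis functions, so the complex and the saddle point both come out a few kcal/mol too low relative to the separated molecules.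

Level of theory next, geometries kept fixed. Side by side: on the geometries optimised at B3LYP-D3(BJ)/def2-SVP, the saddle point's and those of the minima on both sides, the barrier in electronic energy above the separated molecules in the gas phase comes to 12.5 kcal/mol at B3LYP-D3(BJ)/def2-SVP, 17.7 kcal/mol at B3LYP-D3(BJ)/def2-TZVP, 14.6 kcal/mol at PBE0-D3(BJ)/def2-TZVP, 20.6 kcal/mol at ωB97X-D/def2-TZVP and 19.0 kcal/mol at ωB97M-V/def2-TZVP. Each shift is then taken against the geometry's own level. For the change of basis alone, going from B3LYP-D3(BJ)/def2-SVP to B3LYP-D3(BJ)/def2-TZVP//B3LYP-D3(BJ)/def2-SVP, in electronic energy in the gas phase, raises the barrier, counted from the separated molecules, by 5.2 kcal/mol. For the second functional, going from B3LYP-D3(BJ)/def2-SVP to PBE0-D3(BJ)/def2-TZVP//B3LYP-D3(BJ)/def2-SVP, in electronic energy in the gas phase, raises the barrier, counted from the separated molecules, by 2.1 kcal/mol. For the third, going from B3LYP-D3(BJ)/def2-SVP to ωB97X-D/def2-TZVP//B3LYP-D3(BJ)/def2-SVP, in electronic energy in the gas phase, raises the barrier, counted from the separated molecules, by 8.2 kcal/mol.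

Medium as the closing item, with two continuum models against the gas phase. For the first of them, going from the gas phase to a conductor-like polarizable continuum model of toluene at B3LYP-D3(BJ)/def2-SVP, in electronic energy, moves the barrier, counted from the separated molecules, by 0.9 kcal/mol, which counts as about the same. For the second, going from the gas phase to a conductor-like polarizable continuum model of acetonitrile at B3LYP-D3(BJ)/def2-SVP, in electronic energy, raises the barrier, counted from the separated molecules, by 1.6 kcal/mol.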